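The reactant `CC(=O)OC[C:6](=[CH2:8])[CH2:1][N:9]=[N+:5]=[N-:7]` carries its azide group on C1, a methylene carbon, and is bonded to it through N9; N5 is the central nitrogen of the azide and N7 its terminal nitrogen. C1 is joined to C6, the inner carbon of a carbon-carbon double bond whose outer end is the terminal methylene C8. C6 also bears a methylene group that is linked through oxygen to the ester group, an acetate.

What does the step make of this molecule? The product as drawn is `CC(=O)OC[C:6]([CH2:8][N:7]=[N+:5]=[N-:9])=[CH2:1]`.

The step drawn here, read from left to right, is a [3,3]-sigmatropic shift of an allylic azide (Winstein rearrangement). The molecules on the two sides of this step are the same, though atoms have changed places: the step is degenerate.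

Which bonds change between the labelled atoms? N9-C1 breaks and N7-C8 forms. C6-C8 drops to a single bond and C1-C6 rises to a double bond.

What is new in the product? C8 now bears the azide group through N7, N9 is the terminal nitrogen of that group, and C1 is a terminal methylene doubly bonded to C6.

On geometries from B3LYP-D3(BJ)/def2-SVP throughout: electronic energies in the gas phase, with barriers from the reactant at its lowest located minimum. Between B3LYP-D3(BJ)/def2-SVP and ωB97M-V/def2-TZVP this step's barrier moves by +2.2 kcal/mol: from 25.3 kcal/mol to 27.5 kcal/mol. Among the 141 steps of its class computed alike the median move is +2.3 kcal/mol; between +1.5 kcal/mol and +3.1 kcal/mol lie eight of ten: this step lies inside that span. A next step of this class computed alike: its barrier at B3LYP-D3(BJ)/def2-SVP plus the class's median, give or take 0.8 kcal/mol, is what to expect at ωB97M-V/def2-TZVP: it held in eight of ten or more of these steps. This step's own barriers, 25.3 kcal/mol at B3LYP-D3(BJ)/def2-SVP and 27.5 kcal/mol at ωB97M-V/def2-TZVP, differ by 2.2 kcal/mol; with the median added the sum reads 27.6 kcal/mol and misses by 0.1 kcal/mol: within the allowance. This step is itself among the 141 steps counted.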